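`CO/[CH:1]=[CH:5]/[CH:7]=[CH2:9].O=C1OC[CH:4]=[CH:8]1`

Two bonds have to be made: C9-C8 forms and C1-C4 forms. Nothing is cut outright. In the diene `[CH2:9]=[CH:7]/[CH:5]=[CH:1]/OC`, C9-C7 drops to a single bond and C5-C1 drops to a single bond, while C7-C5 rises to a double bond. In the lactone `O=C1[CH:8]=[CH:4]CO1`, C8-C4 drops to a single bond. Written with its labels, the step is `CO/[CH:1]=[CH:5]/[CH:7]=[CH2:9].O=C1OC[CH:4]=[CH:8]1>>CO[C@@H:1]1[CH:5]=[CH:7][CH2:9][C@@H:8]2C(=O)OC[C@H:4]12`. The reacting atoms form a ring of six atoms at the transition state, and its shape is endo. C1 carries the methoxy group, and C8 stands next to the carbonyl carbon of the lactone.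

That much can be read from the drawings. How high is the saddle point? Before any value means something, a sceptic has to ask what kind of energy it is, where its zero lies, which method gave it and in which medium. The convention comes first: what follows is electronic energy at ωB97M-V/def2-TZVP on geometries from B3LYP-D3(BJ)/def2-SVP in the gas phase wherever nothing else is named, with each barrier counted from the separated molecules. Under that convention the calculation finds a barrier in electronic energy above the separated molecules at ωB97M-V/def2-TZVP//B3LYP-D3(BJ)/def2-SVP in the gas phase that comes to 22.1 kcal/mol.

Is that the only value this saddle point can carry? The geometries stay as they are, and other methods are put on them: on the geometries optimised at B3LYP-D3(BJ)/def2-SVP, the saddle point's and those of the minima on both sides, the barrier in electronic energy above the separated molecules in the gas phase comes to 15.5 kcal/mol at B3LYP-D3(BJ)/def2-SVP, 15.3 kcal/mol at B3LYP-D3(BJ)/6-31G(d), 21.5 kcal/mol at ωB97X-D/6-311+G(d,p), 19.0 kcal/mol at ωB97X-D/def2-SVP and 22.1 kcal/mol at ωB97M-V/def2-TZVP.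

How does each one stand against the method that produced the geometries? With the other basis set and the same functional, in electronic energy in the gas phase, the change from B3LYP-D3(BJ)/def2-SVP to B3LYP-D3(BJ)/6-31G(d)//B3LYP-D3(BJ)/def2-SVP moves the barrier, counted from the separated molecules, by 0.2 kcal/mol, which counts as about the same. With the other functional, in electronic energy in the gas phase, the change from B3LYP-D3(BJ)/def2-SVP to ωB97X-D/def2-SVP//B3LYP-D3(BJ)/def2-SVP raises the barrier, counted from the separated molecules, by 3.5 kcal/mol. With that functional and its second basis set, in electronic energy in the gas phase, the change from B3LYP-D3(BJ)/def2-SVP to ωB97X-D/6-311+G(d,p)//B3LYP-D3(BJ)/def2-SVP raises the barrier, counted from the separated molecules, by 6.0 kcal/mol.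

What does a surrounding medium do to the value? Two solvents are tried, each in two continuum models. To begin, going from the gas phase to a conductor-like polarizable continuum model of toluene at B3LYP-D3(BJ)/def2-SVP, in electronic energy, moves the barrier, counted from the separated molecules, by 0.6 kcal/mol, which counts as about the same. Next, going from the gas phase to the SMD (solvation model based on density) continuum model of toluene at B3LYP-D3(BJ)/def2-SVP, in electronic energy, moves the barrier, counted from the separated molecules, by 1.0 kcal/mol, which counts as about the same. Then, going from the gas phase to a conductor-like polarizable continuum model of acetonitrile at B3LYP-D3(BJ)/def2-SVP, in electronic energy, raises the barrier, counted from the separated molecules, by 1.1 kcal/mol. Finally, going from the gas phase to the SMD (solvation model based on density) continuum model of acetonitrile at B3LYP-D3(BJ)/def2-SVP, in electronic energy, raises the barrier, counted from the separated molecules, by 1.1 kcal/mol.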